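How close can someone get to this barrier and these bond lengths from the structures alone?

Let us begin with what the forecaster could see, and what not. It had the drawn structures and the list of bonds that change, and it had no number from the calculation. The reaction as drawn is `C1[C@]2([N:4](C)C)C[C@H]3C[C@@H](C2)c2ccccc2[C@@H]1C3.[Br:5][CH2:9]C=C>>[N+:4](C)([C@]12C[C@@H]3C[C@@H](c4ccccc4[C@H](C2)C3)C1)(C)[CH2:9]C=C.[Br-:5]`. The change drawn is a substitution of halide by a tertiary amine. N4 bears two methyl groups and is bonded to a ring carbon with no hydrogen on it. C9 bears two hydrogens, the vinyl group and Br5. N4-C9 forms and C9-Br5 breaks, so two neutral reactants give a product cation with a formal positive charge on N4, and a bromide anion.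

The forecaster reasoned that the lone pair of N4 would attack C9 from the back. It argued that making a cation and an anion from neutral molecules would carry a penalty for separating charge. The forecaster expected a well stretched carbon-bromine bond and a largely formed nitrogen-carbon bond at the transition state. The forecaster thought the vinyl group beside C9 would stabilise the transition state through its pi system. Bromide should be a good leaving group. The forecaster assumed the large cage and its ring would help carry the positive charge. It reasoned that the substituted carbon on N4 would add a penalty of its own. That penalty should keep the nitrogen-carbon distance slightly longer than for a small amine. The forecaster concluded with a figure for the barrier and one for each of the two changing bonds.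

Now to the calculation. Energies and geometries were obtained with the neural network potential OrbMol v2. Counting starts at the separated molecules, with gas-phase electronic energy, unless noted. The calculation yields a barrier of 22.7 kcal/mol. The blind guess of 12.0 kcal/mol for the barrier ended up 10.7 kcal/mol too low. The path was followed from a single starting conformer.

Next comes the geometry. Wiberg bond orders and charges were taken from GFN2-xTB. On the two sides of the step, the calculation places C9-Br5 at 1.96 Å at the reactant end of the path and N4-C9 at 1.53 Å at the end of the path. The saddle point shows an angle N4-C9-Br5 of 160° in the transition structure. Its two changing bonds have a bond order of 0.39 for N4-C9 at the saddle and a bond order of 0.40 for C9-Br5. Turning to the forming bond, the computed structure shows N4-C9 measuring 1.97 Å at the saddle; the forecast of 2.10 Å for N4-C9 came out 0.13 Å too long. The breaking bond stands with C9-Br5 of length 2.62 Å at the saddle point, and the forecast of 2.50 Å for C9-Br5 ended up 0.12 Å too short. The potential imitates ωB97M-V/def2-TZVPD.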